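How high is the barrier for this step, and how far does that number differ from one level of theory to the next?

Two bonds have to be made in `C[C:8](=[CH2:3])[C:2](F)=[CH2:6].C1CC([CH:5]=[O:1])C1>>C[C:8]1=[C:2](F)[CH2:6][C@H:5](C2CCC2)[O:1][CH2:3]1`: C6-C5 and C3-O1. Of the bonds already there, none has to be cut through. C5-O1 drops to a single bond. C6-C2 drops to a single bond, and C8-C3 drops to a single bond. C2-C8 rises to a double bond.

Read the left side closely. The carbon chain C3, C8, C2, C6 carries its two double bonds at the ends, with a methyl group on C8 and fluorine on C2; C3 and C6 are the two methylene ends. The other molecule is an aldehyde with its carbon-oxygen double bond at C5, and C5 bears the cyclobutyl group. C6 attaches to C5 and C3 attaches to O1, so a six-membered ring closes, running through C3, O1, C5, C6, C2 and C8.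

As drawn, from left to right, this step is a hetero-Diels-Alder reaction of a diene with a heterodienophile.

At the saddle point the reacting atoms form a ring of six atoms, and the transition state is endo, with the cyclobutyl group as the reference group. That saddle point and the minima on both sides were optimised at B3LYP-D3(BJ)/def2-SVP. Every other level in this account is a single point on those geometries.

So three things are open. How high is the barrier at the level of the geometry? What do the other levels give for this saddle point? And how large is the reaction energy at each of them?

Unless something else is named, barriers are counted from the separated molecules and given in electronic energy, in the gas phase, at B3LYP-D3(BJ)/def2-SVP.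

For the saddle point as optimised, the calculation gives a barrier of 18.3 kcal/mol in electronic energy above the separated molecules at B3LYP-D3(BJ)/def2-SVP in the gas phase. A single point on the same structures yields a barrier of 26.5 kcal/mol in electronic energy above the separated molecules at B3LYP/def2-SVP//B3LYP-D3(BJ)/def2-SVP in the gas phase. Another basis set brings a barrier of 26.1 kcal/mol in electronic energy above the separated molecules at B3LYP/6-31G(d)//B3LYP-D3(BJ)/def2-SVP in the gas phase. Another functional on that basis set leaves a barrier of 20.7 kcal/mol in electronic energy above the separated molecules at M06-2X/6-31G(d)//B3LYP-D3(BJ)/def2-SVP in the gas phase.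

Now the other end of the path, where `CC1=C(F)C[C@H](C2CCC2)OC1` stands against the two starting molecules. The step has a -29.4 kcal/mol reaction energy in electronic energy between the separate, relaxed molecules of the two sides at B3LYP-D3(BJ)/def2-SVP in the gas phase. The next single point gives a -23.3 kcal/mol reaction energy in electronic energy between the separate, relaxed molecules of the two sides at B3LYP/def2-SVP//B3LYP-D3(BJ)/def2-SVP in the gas phase. Then comes a -22.4 kcal/mol reaction energy in electronic energy between the separate, relaxed molecules of the two sides at B3LYP/6-31G(d)//B3LYP-D3(BJ)/def2-SVP in the gas phase. The final single point returns a -34.7 kcal/mol reaction energy in electronic energy between the separate, relaxed molecules of the two sides at M06-2X/6-31G(d)//B3LYP-D3(BJ)/def2-SVP in the gas phase.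

How far does each barrier lie from the one at the level of the geometry? Take the levels in the same order.

Going from B3LYP-D3(BJ)/def2-SVP to B3LYP/def2-SVP//B3LYP-D3(BJ)/def2-SVP, in electronic energy in the gas phase, raises the barrier, counted from the separated molecules, by 8.2 kcal/mol. Next, going from B3LYP-D3(BJ)/def2-SVP to B3LYP/6-31G(d)//B3LYP-D3(BJ)/def2-SVP, in electronic energy in the gas phase, raises the barrier, counted from the separated molecules, by 7.8 kcal/mol. Finally, going from B3LYP-D3(BJ)/def2-SVP to M06-2X/6-31G(d)//B3LYP-D3(BJ)/def2-SVP, in electronic energy in the gas phase, raises the barrier, counted from the separated molecules, by 2.4 kcal/mol.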